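Notes on a pair of shifts, the 3-pyridyl member `F[Si:1](F)(F)[CH2:6]/[CH:7]=[CH:8]/c1cccnc1>>F[Si:1](F)(F)[C@@H:8](c1cccnc1)[CH:7]=[CH2:6]` and the tert-butyl member `CC(C)(C)/[CH:8]=[CH:7]/[CH2:6][Si:1](F)(F)F>>CC(C)(C)[C@H:8]([CH:7]=[CH2:6])[Si:1](F)(F)F`.

The two reactions drawn here belong to one class: read from left to right, each is a 1,3-silyl shift of an allylsilane.

Single change first: the group on C8. The 3-pyridyl member has a pyridine ring there, bonded through a ring carbon one atom removed from the ring nitrogen; the tert-butyl member has a quaternary carbon bearing three methyl groups. Everything else in the two reactants is the same. Each has a chain of three carbons, C6, C7 and C8, with a trifluorosilyl group on the methylene carbon C6: Si1 carries three fluorines and is bonded to C6, and C7 and C8 are the two ends of the double bond, each with one hydrogen. In both reactions Si1-C8 forms and Si1-C6 breaks, so the silicon passes from one end of the three-carbon unit to the other. C7-C8 drops to a single bond and C6-C7 rises to a double bond. The varied group sits directly on C8, a reacting atom that gains the bond to silicon, and it stays bonded there; C7 lies next to C8, and C6 is further off. In each product C8 bears a hydrogen, Si1 with its three fluorines, the varied group and a vinyl group made of C7 and C6, with C6 as its terminal methylene. C8 is a stereocentre in both products as drawn.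

The geometries come from B3LYP-D3(BJ)/def2-SVP for both levels; the zero of both barriers is the reactant at its lowest located minimum; no lower barrier is named where the two lie within 1.0 kcal/mol; every barrier below is an electronic energy in the gas phase.

At B3LYP/def2-SVP the barrier is 49.6 kcal/mol for the 3-pyridyl member and 48.0 kcal/mol for the tert-butyl member; between the two lies a gap of 1.6 kcal/mol, the tert-butyl member being the lower.

At B3LYP-D3(BJ)/def2-SVP one finds a barrier of 47.6 kcal/mol for the 3-pyridyl member and of 45.8 kcal/mol for the tert-butyl member: the tert-butyl member has the lower one, by 1.8 kcal/mol.

The change from B3LYP/def2-SVP to B3LYP-D3(BJ)/def2-SVP moves the 3-pyridyl member's barrier by -2.0 kcal/mol and the tert-butyl member's by -2.2 kcal/mol; the gap, the tert-butyl member's barrier less the 3-pyridyl member's, goes from -1.6 kcal/mol to -1.8 kcal/mol: a move of 0.2 kcal/mol.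

With 245 pairs of 186 reactions of this class counted, the median size of a barrier's move is 2.0 kcal/mol, that of a gap's move 0.4 kcal/mol; 0.8 kcal/mol or less holds for eight of ten gaps; counted over the 158 pairs whose gap is called at B3LYP/def2-SVP: the same order at B3LYP-D3(BJ)/def2-SVP in 145, the other order in none, too close to call in 13; this pair is one of those counted.

With a further pair of the class in view, the gap at B3LYP-D3(BJ)/def2-SVP is usually found within 0.8 kcal/mol of the gap at B3LYP/def2-SVP; against a gap's 0.4 kcal/mol, a barrier's own median move is 2.0 kcal/mol: twice as much or more; how true either level is lies outside these numbers.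

Worked on this pair: a move of 0.2 kcal/mol, within the 0.8 kcal/mol that eight of ten keep; the tert-butyl member has the lower barrier at B3LYP/def2-SVP and at B3LYP-D3(BJ)/def2-SVP alike: the order holds.

How often such an estimate holds was counted on some computed cases of the class; for further cases it may hold less often.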